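Let us start with what the drawing gives us. Here is the fluoro member as a whole reaction: `Fc1cc[c:8]2c(c1)[c:4]([C:10](=[O:5])[O-:3])[n:6][o:1]2>>[O:5]=[C:10]=[O:3].Fc1cc[c:8]([O-:1])c([C:4]#[N:6])c1`. The carboxylate carbon C10 sits on C4. C4 is bonded to N6 in the ring, N6 is bonded to O1, and O1 sits on the benzo carbon C8. Two bonds break, C10-C4 and N6-O1. C10 leaves with its two oxygens as carbon dioxide, C4 and N6 end as a cyano group, and O1 ends as a negatively charged oxygen on C8.

The partner on our board is `[O:5]=[C:10]([O-:3])[c:4]1[n:6][o:1][c:8]2ccc(C(F)(F)F)cc12`, and the one change is the group on the benzo ring: fluoro in one member, trifluoromethyl in the other. How close is that group to the reacting atoms? It stands on the ring carbon para to C8, the carbon that carries O1. It sits on no atom that loses a bond, and it is next to none of them.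

From the structures alone, the forecaster reasoned that negative charge would flow from the carboxylate through the ring onto O1 and on into the benzo ring. It reasoned that a para group would act strongly on that charge. The forecaster judged the fluoro group a weak net withdrawer in this position. It reasoned that lone-pair donation would partly cancel the inductive pull of fluorine. It expected the trifluoromethyl group to lack that donation and to act as a strong acceptor. The forecaster reasoned that the transition state would carry much of the charge on O1, while the reactant would keep it on the carboxylate oxygens. It expected the trifluoromethyl member to have the lower barrier. It thought the charge would still be shared between the departing carboxylate and O1, which would limit the gap.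

Before any energy goes on the board: barriers are counted from the reactant at its lowest located minimum; the geometries were optimised in that medium too; unless something else is named they are given in electronic energy, in a conductor-like polarizable continuum model of acetonitrile, at ωB97M-V/def2-TZVP//B3LYP-D3(BJ)/ma-def2-SVP (with p functions on hydrogen). On the direction of the effect, the blind forecast that the trifluoromethyl member would have the lower barrier holds: the barrier in electronic energy above the reactant at its lowest located minimum at ωB97M-V/def2-TZVP//B3LYP-D3(BJ)/ma-def2-SVP (with p functions on hydrogen) in a conductor-like polarizable continuum model of acetonitrile for the trifluoromethyl member, 26.6 kcal/mol, is lower than that for the fluoro member, 29.5 kcal/mol. The blind forecast of 2.0 kcal/mol for the gap by which the trifluoromethyl member would lie below the other, both barriers taken in electronic energy above the reactant at its lowest located minimum at ωB97M-V/def2-TZVP//B3LYP-D3(BJ)/ma-def2-SVP (with p functions on hydrogen) in a conductor-like polarizable continuum model of acetonitrile, came out 0.9 kcal/mol too small, which counts as a hit.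

What does swapping the group do to the barrier? In the calculation, the barrier in electronic energy above the reactant at its lowest located minimum at ωB97M-V/def2-TZVP//B3LYP-D3(BJ)/ma-def2-SVP (with p functions on hydrogen) in a conductor-like polarizable continuum model of acetonitrile of the fluoro member lies 2.9 kcal/mol above that of the trifluoromethyl member.

Now we look inside each transition state, and we need our conventions for that: charges are IAO charges and bond orders are Wiberg bond orders in the IAO basis, at B3LYP-D3(BJ)/ma-def2-SVP (with p functions on hydrogen). We take the two breaking bonds, N6-O1 and C10-C4, member by member. At the transition state of the fluoro member, N6-O1 is further along than C10-C4, and N6-O1 is further along than C10-C4 at the transition state of the trifluoromethyl member. Where do the two saddle points sit on the path? The transition state is central in both members. Going through the distances and the atoms, the two members are about the same in the C10-C4 distance, the N6-O1 distance, the charge on C10, the charge on C4 and the charge on N6, all at the transition state. That leaves O1, the oxygen on C8: the charge on O1 at the transition state of the trifluoromethyl member, -0.49 e, is more positive than that at the transition state of the fluoro member, -0.52 e.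

What about the end of the step, with the products apart? Here the reaction energy in electronic energy between the separate, relaxed molecules of the two sides at ωB97M-V/def2-TZVP//B3LYP-D3(BJ)/ma-def2-SVP (with p functions on hydrogen) in a conductor-like polarizable continuum model of acetonitrile for the trifluoromethyl member, -25.8 kcal/mol, is lower than that for the fluoro member, -21.3 kcal/mol. One more pair of barriers goes on the board: the barrier in electronic energy above the reactant at its lowest located minimum at B3LYP-D3(BJ)/ma-def2-SVP (with p functions on hydrogen) in a conductor-like polarizable continuum model of acetonitrile for the fluoro member, 21.5 kcal/mol, is higher than that for the trifluoromethyl member, 18.7 kcal/mol.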